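Two bonds have to break in `C[C:8]1=[CH:3][CH:1]=[C:5](F)[CH2:2][S:4](=O)(=O)[CH2:10]1>>C[C:8](/[CH:3]=[CH:1]\[C:5](F)=[CH2:2])=[CH2:10].O=[S:4]=O`: C2-S4 and C10-S4, and S4 leaves with its two oxygens. No bond forms between atoms that were apart in the reactant; what is made is made from bonds already there. C2-C5 rises to a double bond, C8-C10 rises to a double bond, and C1-C3 rises to a double bond. C5-C1 drops to a single bond, and C3-C8 drops to a single bond. The reactant is a seven-membered ring, and it carries a methyl group at C8 and a fluorine at C5.

The step drawn here, read from left to right, is a cheletropic loss of sulfur dioxide from a 2,7-dihydrothiepine 1,1-dioxide to a hexa-1,3,5-triene whose middle double bond is cis along the chain.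

How high is the saddle point that separates this ring from its two products? And when somebody answers with one number, what kind of energy is that number, and from which starting point is it counted? Those questions come before any figure.

Unless the sentence names something else, read every energy as electronic energy at ωB97M-V/def2-TZVP on geometries from B3LYP-D3(BJ)/def2-SVP in the gas phase and every barrier as measured from the reactant at its lowest located minimum. On that footing the saddle point stands at a 37.3 kcal/mol barrier in electronic energy above the reactant at its lowest located minimum at ωB97M-V/def2-TZVP//B3LYP-D3(BJ)/def2-SVP in the gas phase.

What does the bare electronic energy leave out? Zero-point energy is the vibrational energy that a molecule retains even at absolute zero. Once it enters the count, the calculation has a 34.7 kcal/mol barrier in electronic energy with zero-point energy above the reactant at its lowest located minimum at ωB97M-V/def2-TZVP//B3LYP-D3(BJ)/def2-SVP in the gas phase. How large is that shift on its own? At B3LYP-D3(BJ)/def2-SVP in the gas phase, electronic energy with zero-point energy in place of electronic energy lowers the barrier, counted from the reactant at its lowest located minimum, by 2.6 kcal/mol.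

Enthalpy is the next kind of energy to ask about. Here the computed step shows a 35.1 kcal/mol barrier in enthalpy above the reactant at its lowest located minimum at ωB97M-V/def2-TZVP//B3LYP-D3(BJ)/def2-SVP in the gas phase. At B3LYP-D3(BJ)/def2-SVP in the gas phase, enthalpy in place of electronic energy lowers the barrier, counted from the reactant at its lowest located minimum, by 2.2 kcal/mol.

What of free energy in its plain form? The count arrives at a 33.9 kcal/mol barrier in free energy (harmonic, 1 atm) above the reactant at its lowest located minimum at ωB97M-V/def2-TZVP//B3LYP-D3(BJ)/def2-SVP in the gas phase. At B3LYP-D3(BJ)/def2-SVP in the gas phase, free energy (harmonic, 1 atm) in place of electronic energy lowers the barrier, counted from the reactant at its lowest located minimum, by 3.4 kcal/mol.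

The treatment of the low modes is a further choice that has to be named. With it, the calculation has a 34.0 kcal/mol barrier in free energy (low modes after Grimme, 1 atm) above the reactant at its lowest located minimum at ωB97M-V/def2-TZVP//B3LYP-D3(BJ)/def2-SVP in the gas phase. At B3LYP-D3(BJ)/def2-SVP in the gas phase, free energy (low modes after Grimme, 1 atm) in place of electronic energy lowers the barrier, counted from the reactant at its lowest located minimum, by 3.3 kcal/mol.

The last choice is the standard state, and it has to be asked about for both treatments of the vibrations. Next comes a 33.9 kcal/mol barrier in free energy (harmonic, 1 M) above the reactant at its lowest located minimum at ωB97M-V/def2-TZVP//B3LYP-D3(BJ)/def2-SVP in the gas phase. Beside it stands a 34.0 kcal/mol barrier in free energy (low modes after Grimme, 1 M) above the reactant at its lowest located minimum at ωB97M-V/def2-TZVP//B3LYP-D3(BJ)/def2-SVP in the gas phase.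

From where does the count start? So far the zero has been the reactant at its lowest located minimum. The minimum at the end of the path is a starting point of its own, and a careful reader asks for it by name. From there, the calculation has a 37.3 kcal/mol barrier in electronic energy above the minimum at the reactant end of the path at ωB97M-V/def2-TZVP//B3LYP-D3(BJ)/def2-SVP in the gas phase.

Where does the step lead? The step has a reaction energy of 10.4 kcal/mol in electronic energy between the minima at the two ends of the path at B3LYP-D3(BJ)/def2-SVP in the gas phase. The path carries a reaction energy of 20.5 kcal/mol in electronic energy between the minima at the two ends of the path at ωB97M-V/def2-TZVP//B3LYP-D3(BJ)/def2-SVP in the gas phase.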